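Look at the drawn structures with me before anything else. The reactant is `Nc1cncnn1`, with its labels `[NH2:1][c:8]1[n:3][n:4][cH:5][n:2][cH:9]1`. You see a ring of six atoms that holds three nitrogens, N2, N3 and N4, and three carbons, C5, C8 and C9. C8 carries an amino group, whose nitrogen is N1, and H1 is one of the hydrogens on N1. C8 sits between N3 and C9. C5 sits between N4 and N2 and carries one hydrogen of its own. Where is C5 in relation to C8? It is the ring atom opposite, whichever way round you count.

Now the product, `[H]/N=C1\C=NCN=N1`, labelled `[H]/[N:1]=[C:8]1/[N:3]=[N:4][CH2:5][N:2]=[CH:9]1`. What has happened to H1? It has left N1 and stands on C5, which is now a methylene carbon. In the list of bonds, N1-H1 breaks and C5-H1 forms. The remaining bonds are redrawn to suit: N1-C8 rises to a double bond, so the amino group has turned into an imino group outside the ring, and N4-N3 rises to a double bond too. The whole change is `[NH2:1][c:8]1[n:3][n:4][cH:5][n:2][cH:9]1>>[H]/[N:1]=[C:8]1/[N:3]=[N:4][CH2:5][N:2]=[CH:9]1`.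

At the transition state, six of the eight named atoms form a ring, and a bond that changes lies outside that ring.

That leaves you with three questions. Do N1-H1 and C5-H1 change one by one or side by side? Where on the path does the transition state lie? How high is the barrier?

Two conventions are needed before you walk the path. For everything that concerns the bonds, bond orders are Wiberg bond orders in the IAO basis and charges are IAO charges. For the heights, energies are given in electronic energy at B3LYP-D3(BJ)/def2-SVP in the gas phase, unless something else is named, and a barrier is counted from the minimum at the reactant end of the path.

Start near the reactant end of the stretch and look at H1: how long is its bond to N1, and what is its distance to C5? 4% into the stretch of the path in which the bonds change, the electronic energy at B3LYP-D3(BJ)/def2-SVP in the gas phase stands at 77.0 kcal/mol above the minimum at the reactant end of the path; C5-H1 is 2.19 Å long (bond order 0.05), N1-H1 is 1.05 Å long (0.83).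

Next, keep your eye on the same two distances and go to the other end of the stretch, where the question is what remains between H1 and N1. 95% into that stretch the energy stands at 71.8 kcal/mol; C5-H1 is 1.11 Å long (bond order 0.84), N1-H1 is 1.90 Å long (0.06).

Now to the sequence of the two bonds to H1. In the calculation, along the path N1-H1 and C5-H1 change together. Is there a halt anywhere on the way? The path runs in one stage.

Where is the top? The computed profile says that the transition state comes at 54% of the stretch of the path in which the bonds change.

And how high is that top? For the path you have just walked, the calculation gives a barrier of 95.1 kcal/mol in electronic energy above the minimum at the reactant end of the path at B3LYP-D3(BJ)/def2-SVP in the gas phase. On the same geometries, the second level yields a barrier of 94.9 kcal/mol in electronic energy above the minimum at the reactant end of the path at ωB97M-V/def2-TZVP//B3LYP-D3(BJ)/def2-SVP in the gas phase.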